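`CO[C@:7]1(C)[CH2:5][CH:2]=[N:6]1>>CO/[C:7](C)=[N:6]/[CH:2]=[CH2:5]`

`CC(=O)O[C@:7]1(C)[CH2:5][CH:2]=[N:6]1>>CC(=O)O/[C:7](C)=[N:6]/[CH:2]=[CH2:5]`

As drawn, from left to right, either reaction is a four-electron ring opening of a 1-azetine.

The methoxy member and the acetoxy member start from the same four-membered ring. Around that ring, the methylene carbon C5 is joined to C2, C2 to N6 by a double bond, N6 to C7, and C7 to C5. C7 also carries a methyl group and one further group through an oxygen atom. C5-C7 breaks in both reactions, and the ring opens there. No pair of separate atoms joins. C2-N6 drops to a single bond. N6-C7 rises to a double bond, and C5-C2 rises to a double bond. The one group that is changed is the oxygen group on C7: a methoxy group in the methoxy member, an acetoxy group in the acetoxy member. It sits directly on C7, an atom that loses a bond to C5. Each product is an open chain: a vinyl group made of C2 and C5 stands on N6, and C7 keeps its methyl group and the changed group.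

The zero of both barriers is the reactant at its lowest located minimum; each structure is the one optimised in the gas phase, and the solvent model is laid on it by a single point; two barriers that lie 1.0 kcal/mol or less apart count as too close to call; electronic energy and the level B3LYP-D3(BJ)/def2-SVP hold for every barrier here.

The methoxy member's barrier stands at 22.5 kcal/mol and the acetoxy member's at 28.8 kcal/mol in the gas phase; the gap is 6.3 kcal/mol, and the lower barrier is the methoxy member's.

In a conductor-like polarizable continuum model of acetonitrile one finds a barrier of 23.2 kcal/mol for the methoxy member and of 30.1 kcal/mol for the acetoxy member; the gap is 6.9 kcal/mol, and the lower barrier is the methoxy member's.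

With the change of medium the methoxy member's barrier moves by +0.7 kcal/mol and the acetoxy member's by +1.3 kcal/mol; the gap between the two, counted as the acetoxy member's barrier less the methoxy member's, changes from +6.3 kcal/mol to +6.9 kcal/mol, by 0.6 kcal/mol.

For the 399 pairs counted in this class, which 336 reactions make up, the same change of medium moves a barrier by 0.4 kcal/mol in the median and a pair's gap by 0.4 kcal/mol, sizes without sign; eight of ten gaps move by 0.9 kcal/mol or less; where the gap is called in the gas phase, in 266 pairs, the order holds in the conductor-like model of acetonitrile in 248, turns in none and is too close to call in 18; this pair is one of those counted.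

Where a further pair of the class comes in, the gap in the gas phase stands for the gap in the conductor-like model of acetonitrile, give or take 0.9 kcal/mol in eight cases of ten; against a gap's 0.4 kcal/mol, a barrier's own median move is 0.4 kcal/mol: no more; these numbers are on the change of medium alone, not on how true the continuum model is.

For this pair the gap's move is 0.6 kcal/mol: within the 0.9 kcal/mol of eight in ten; the order of the two holds, with the methoxy member the lower in the gas phase as in the conductor-like model of acetonitrile.

How often such an estimate holds was counted on some computed cases of the class; for further cases it may hold less often.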